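`C[O:5][C@:8](C)(N)[CH2:7][CH2:6]C`

Which bonds have to be made and broken among C6, C7, C8 and O5 in `C[O:5][C@:8](C)(N)[CH2:7][CH2:6]C>>C[O:5][CH2:7][C@:8](C)(N)[CH2:6]C`?

The class of this step gathers steps that start from one molecule, drawn from two public data sets and recomputed alike, in each of which, as here, a carbon-carbon bond forms, a carbon-oxygen bond forms, a carbon-carbon bond breaks and a carbon-oxygen bond breaks. The class takes in which changing bonds share an atom and leaves out all else in a structure; in size the members go up to 10 non-hydrogen atoms.

What kind of molecule is the reactant? It is a saturated open chain with no ring, an amine and an ether in one, and its nitrogen and oxygen stand on the same carbon, C8.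

What sits at the reacting atoms? C8 is a stereocentre with four groups: a methyl group, an amino group, the methoxy oxygen O5 and a propyl chain joined through C7. O5 bears a methyl group on its other side. C7 and C6 are methylene groups of that chain: C7 is bonded to C8 and C6, and C6 to C7 and the terminal methyl group.

Which bonds change? Two bonds break, C8-O5 and C7-C6. Two bonds form, C8-C6 and C7-O5. At the saddle point the reacting atoms form a ring of four atoms.

What is new in the product? C7 is now a methylene group between O5 and C8, so C8 bears a methoxymethyl group. C6 is now bonded to C8 and makes, with its methyl group, an ethyl group on that carbon. The nitrogen stands on C8 and the oxygen on C7, two neighbouring carbons of an open chain.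

Gas phase, electronic energies, barriers from the minimum at the reactant end of the path; the geometries come from B3LYP-D3(BJ)/def2-SVP.

The barrier of this step: 94.2 kcal/mol at M06-2X/def2-TZVP; 93.0 kcal/mol at ωB97M-V/def2-TZVP; the move, -1.2 kcal/mol. Its class, 95 steps computed alike, has a median of -1.0 kcal/mol for that change, with eight of ten from -2.8 kcal/mol to -0.1 kcal/mol: this step lies inside that span. The class moves by -1.0 kcal/mol in the median, by less than its allowance; on a single step the median may help or not; what carries over to a next step computed alike is the barrier at M06-2X/def2-TZVP plus the class's median, with an allowance of 1.8 kcal/mol, as an estimate of the barrier at ωB97M-V/def2-TZVP: of the steps counted, eight of ten or more bear that out. For this step the sum of 94.2 kcal/mol and the median is 93.2 kcal/mol; the barrier at ωB97M-V/def2-TZVP is 93.0 kcal/mol, 0.2 kcal/mol away, within the allowance; without the median the distance is 1.2 kcal/mol. This step is itself among the 95 steps counted.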